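The azide `N#Cc1cccc([N:2]=[N+:4]=[N-:7])c1` and the alkene `C/[CH:1]=[CH:9]/CC#N` are the two starting molecules. In the azide the three nitrogens stand in a row: N2, N4, N7. N2 carries the benzene ring, and that ring holds a cyano group in the meta position. N4 bears the formal positive charge. N7, the terminal atom, bears the formal negative charge and no substituent. In the alkene the double bond joins C1 and C9, each with one hydrogen. C1 carries a methyl group and C9 a cyanomethyl group, and these two groups are drawn trans across the double bond. The two alkene carbons are thus distinct, and so are the two ends of the azide.

Two pairings are therefore open, and each closes a ring of five atoms. Path 1 is drawn as `N#Cc1cccc([N:2]=[N+:4]=[N-:7])c1.C/[CH:1]=[CH:9]/CC#N>>C[C@@H:1]1[N:2](c2cccc(C#N)c2)[N:4]=[N:7][C@H:9]1CC#N`: N2-C1 and N7-C9 form. Path 2 is drawn as `N#Cc1cccc([N:2]=[N+:4]=[N-:7])c1.C/[CH:1]=[CH:9]/CC#N>>C[C@@H:1]1[N:7]=[N:4][N:2](c2cccc(C#N)c2)[C@H:9]1CC#N`: N2-C9 and N7-C1 form. In the product of path 1 the nitrogen with the benzene ring is bonded to the carbon with the methyl group; in the product of path 2 it is bonded to the carbon with the cyanomethyl group. On either path N2-N4 drops to a single bond, and C1-C9 drops to a single bond. How far has each new bond come at the transition state of each path? How high is each barrier? What do the charges on the reacting atoms look like when the two saddle points are set side by side?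

For what comes next, the charges are IAO charges and the bond orders are of Wiberg's kind, in the IAO basis, at B3LYP-D3(BJ)/def2-SVP. On path 1 the reacting atoms of the transition state form a ring of five atoms: N2, N4, N7, C9 and C1. In this ring, N2-C1 has covered 33% of the way to its product bond order at the transition state of path 1, and N7-C9 has covered 38% of the way to its product bond order. Path 2 also passes through a ring of five atoms, made up of N2, N4, N7, C1 and C9. There, N2-C9 has covered 32% of the way to its product bond order at the transition state of path 2, and N7-C1 has covered 40% of the way to its product bond order. On the position of the saddle point along the path, the transition state is early in both paths.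

How high do these saddle points lie? Unless something else is named, barriers are counted from the separated molecules and given in electronic energy, in the gas phase, at ωB97M-V/def2-TZVP//B3LYP-D3(BJ)/def2-SVP. Set side by side, the barrier in electronic energy above the separated molecules at ωB97M-V/def2-TZVP//B3LYP-D3(BJ)/def2-SVP in the gas phase on path 1, 18.1 kcal/mol, and that on path 2, 19.1 kcal/mol, are about the same. Put as a gap, the barrier in electronic energy above the separated molecules at ωB97M-V/def2-TZVP//B3LYP-D3(BJ)/def2-SVP in the gas phase of path 2 and that of path 1 lie 1.0 kcal/mol apart, which counts as about the same. Path 1 and path 2 lie too close to name a winner.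

Which atoms carry different charges at the two saddle points? N2 holds the benzene ring on both paths, and for this atom the charge on N2 at the transition state of path 1, -0.19 e, and that at the transition state of path 2, -0.20 e, are about the same. The terminal nitrogen N7 is the next atom to compare. The charge on N7 at the transition state of path 2, -0.13 e, is more positive than that at the transition state of path 1, -0.16 e. The alkene carbons change partners between the two paths: N2 bonds to C1 on path 1 and to C9 on path 2. Path 1 shows C1 with a charge of -0.08 e at the transition state of path 1 and C9 with a charge of -0.14 e. Path 2 shows C9 with a charge of -0.09 e at the transition state of path 2 and C1 with a charge of -0.12 e.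

The two products differ in where the substituents stand on the ring. For these products, the reaction energy in electronic energy between the separate, relaxed molecules of the two sides at ωB97M-V/def2-TZVP//B3LYP-D3(BJ)/def2-SVP in the gas phase on path 1, -32.1 kcal/mol, and that on path 2, -31.6 kcal/mol, are about the same. For the same two saddle points, the barrier in electronic energy above the separated molecules at B3LYP-D3(BJ)/def2-SVP in the gas phase on path 1, 11.7 kcal/mol, and that on path 2, 12.6 kcal/mol, are about the same.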